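Two bonds have to be made in `COC(=O)[C:6]#[N+:9][N-:2]C.CO[C:5]#[CH:8]>>COC(=O)[c:6]1[n:9][n:2](C)[cH:8][c:5]1OC`: C6-C5 and N2-C8, and no bond is broken. The step drawn here, read from left to right, is a 1,3-dipolar cycloaddition of a nitrile imine to an alkyne.

The nitrile imine is `C[N-:2][N+:9]#[C:6]C(=O)OC`. Its three reacting atoms form the chain C6, N9, N2. C6 carries a methyl ester group and is joined to N9 by a triple bond as drawn. N9 holds the formal positive charge and bears no substituent beyond its two neighbours in the chain. N2, at the other end, holds the formal negative charge and carries a methyl group. The alkyne is `[CH:8]#[C:5]OC`, a terminal alkyne with a triple bond between C5 and C8. C5 carries a methoxy group, attached through its oxygen, and C8 carries the terminal hydrogen.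

The pairing drawn here joins the ester-bearing end of the nitrile imine, C6, to the methoxy-bearing carbon, C5. It joins the methyl-bearing end, N2, to the terminal carbon, C8. The two new bonds close a five-membered ring, `COC(=O)[c:6]1[n:9][n:2](C)[cH:8][c:5]1OC`, which has two adjacent nitrogen atoms and carries no formal charges. C6-N9 and C5-C8, each triple as drawn in the reactants, are bonds of this ring, and neither is triple in the product. C6 now bears the ester group, C5 the methoxy group, N2 the methyl group and C8 its hydrogen, while N9 remains without a substituent.

Electronic energies in the gas phase, barriers from the separated molecules; both levels on geometries from B3LYP-D3(BJ)/def2-SVP. From B3LYP-D3(BJ)/def2-SVP to B3LYP-D3(BJ)/def2-TZVP this step's barrier goes from 5.9 kcal/mol to 8.6 kcal/mol: by +2.7 kcal/mol. Eight of ten of the 103 steps of its class computed alike show a move between +2.0 kcal/mol and +3.6 kcal/mol, with a median of +2.5 kcal/mol: this step lies inside that span. For a next step of this class computed alike: add the class's median to the barrier at B3LYP-D3(BJ)/def2-SVP and allow for 1.1 kcal/mol: so near the sum came to the barrier at B3LYP-D3(BJ)/def2-TZVP in eight of ten or more of these steps. This step's own sum, 8.4 kcal/mol, misses its barrier at B3LYP-D3(BJ)/def2-TZVP by 0.2 kcal/mol: within the allowance.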